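`C[CH2:1]CCCN[C:5](O)=[O:3]`

At the saddle point of this step the bonds change in a ring of four atoms, C1, H1, O3 and C5, and the reaction as drawn is `C[CH2:1]CCCN[C:5](O)=[O:3]>>C[CH:1]1CCCN[C:5]1(O)[OH:3]`. In this step a carbon-carbon bond forms, a hydrogen-oxygen bond forms, a carbon-hydrogen bond breaks and a carbon-oxygen double bond becomes a single bond; the steps of its class, steps that start from one molecule, taken from two public data sets and computed anew, all share this pattern of bonds between the same elements. In the steps of one class the same bonds change and the same ones share an atom; the members have at most 10 non-hydrogen atoms.

The reactant is an open-chain carbamic acid. C5 is its carbonyl carbon, with a double bond to O3, a single bond to a hydroxyl oxygen and a single bond to the nitrogen. The nitrogen also bears one hydrogen and a straight pentyl chain. C1 lies in that chain, the fourth carbon out from the nitrogen: a methylene carbon between the methyl end and three further methylene groups that lead back to the nitrogen. C1 has only carbon and hydrogen as neighbours, and H1 is one of its two hydrogens. In the reactant, the four atoms of the ring are connected as two pairs, C1 to H1 and C5 to O3. Reactant and product are isomers, one open-chain and one cyclic. C1-H1 breaks, and the new O3-H1 bond forms on the carbonyl oxygen. C5-C1 forms as well, and C5-O3 drops to a single bond. The new carbon-carbon bond closes a six-membered ring that contains the nitrogen. C5 now bears two hydroxyl groups, one of them O3 with the former H1, and C1 bears the methyl group as a ring substituent and one remaining hydrogen.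

In this class one molecule passes through the saddle point; level, geometries and harmonic frequencies: B3LYP-D3(BJ)/def2-SVP; an ideal gas, 298.15 K, 1 atm; barriers count from the minimum at the reactant end of the path. Zero-point energy, thermal enthalpy and entropy all change on the way up; the first two changes, and minus the temperature times the third, make the electronic barrier a free energy of activation. For this step the calculation gives 82.6 kcal/mol in electronic energy and 80.5 kcal/mol in free energy: its correction is -2.1 kcal/mol. 96 steps of the class are counted: their median correction is -2.3 kcal/mol, and four of five run from -3.3 kcal/mol to -1.1 kcal/mol; this step's correction lies inside that range. On a further step of the class take 2.3 kcal/mol off the electronic barrier and keep a margin of 1.2 kcal/mol: that held in at least four of five counted steps. Tried on this step: 82.6 kcal/mol with 2.3 kcal/mol taken off comes to 80.3 kcal/mol; the calculation gives 80.5 kcal/mol: 0.2 kcal/mol off, inside the margin.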